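The question: what number is "the barrier" of this step, and how does that number change with the kind of energy quoted?

In `COC(=O)[C:6]#[N+:7][S-:5]` the ester group stands on C6, and C6 is triple-bonded to N7, which bears a positive formal charge and carries S5, which bears a negative one. In `FC(F)(F)[C:9]#[N:2]` the trifluoromethyl group stands on C9, and C9 is triple-bonded to N2. S5 and N2 are terminal atoms, each bonded to one neighbour only. The step as drawn is `COC(=O)[C:6]#[N+:7][S-:5].FC(F)(F)[C:9]#[N:2]>>COC(=O)[c:6]1[n:7][s:5][c:9](C(F)(F)F)[n:2]1`. Two bonds form, C6-N2 and S5-C9, and a ring closes. The ester group stays on C6 and the trifluoromethyl group stays on C9.

The step drawn here, read from left to right, is a 1,3-dipolar cycloaddition of a nitrile sulfide to a cyano group.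

Three things are open. How high does the saddle point between these two sides stand? Which way does that height move as each further term enters? And where does the step end?

To answer these, one convention comes in: the level is ωB97M-V/def2-TZVP//B3LYP-D3(BJ)/def2-SVP in the gas phase, the energies are given in electronic energy and a barrier is counted from the separated molecules, unless something else is named. The two molecules face a barrier that comes to 4.2 kcal/mol in electronic energy above the separated molecules at ωB97M-V/def2-TZVP//B3LYP-D3(BJ)/def2-SVP in the gas phase. Every further kind of energy starts from this value.

The next term is zero-point energy. Zero-point energy is the vibrational energy that a molecule keeps even in its lowest vibrational state. With this term the step shows a barrier that comes to 4.9 kcal/mol in electronic energy with zero-point energy above the separated molecules at ωB97M-V/def2-TZVP//B3LYP-D3(BJ)/def2-SVP in the gas phase. The barrier, counted from the separated molecules, moves by 0.7 kcal/mol when electronic energy with zero-point energy takes the place of electronic energy at B3LYP-D3(BJ)/def2-SVP in the gas phase: the two values count as about the same.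

Enthalpy is the next kind of energy. Here the step has a barrier that comes to 4.7 kcal/mol in enthalpy above the separated molecules at ωB97M-V/def2-TZVP//B3LYP-D3(BJ)/def2-SVP in the gas phase. The barrier, counted from the separated molecules, moves by 0.5 kcal/mol when enthalpy takes the place of electronic energy at B3LYP-D3(BJ)/def2-SVP in the gas phase: the two values count as about the same.

Free energy comes next, in its harmonic form. This treatment gives a barrier that comes to 15.8 kcal/mol in free energy (harmonic, 1 atm) above the separated molecules at ωB97M-V/def2-TZVP//B3LYP-D3(BJ)/def2-SVP in the gas phase. For this replacement of kinds, the barrier, counted from the separated molecules, rises by 11.6 kcal/mol when free energy (harmonic, 1 atm) takes the place of electronic energy at B3LYP-D3(BJ)/def2-SVP in the gas phase.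

The low modes are the next choice, with the standard state held as before. Treating them after Grimme leads to a barrier that comes to 17.3 kcal/mol in free energy (low modes after Grimme, 1 atm) above the separated molecules at ωB97M-V/def2-TZVP//B3LYP-D3(BJ)/def2-SVP in the gas phase. The barrier, counted from the separated molecules, rises by 13.1 kcal/mol when free energy (low modes after Grimme, 1 atm) takes the place of electronic energy at B3LYP-D3(BJ)/def2-SVP in the gas phase.

The remaining choice is the standard state. In the harmonic treatment the other standard state brings a barrier that comes to 13.9 kcal/mol in free energy (harmonic, 1 M) above the separated molecules at ωB97M-V/def2-TZVP//B3LYP-D3(BJ)/def2-SVP in the gas phase. With the low modes after Grimme it brings a barrier that comes to 15.4 kcal/mol in free energy (low modes after Grimme, 1 M) above the separated molecules at ωB97M-V/def2-TZVP//B3LYP-D3(BJ)/def2-SVP in the gas phase. The barrier, counted from the separated molecules, rises by 11.2 kcal/mol when free energy (low modes after Grimme, 1 M) takes the place of electronic energy at B3LYP-D3(BJ)/def2-SVP in the gas phase.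

There remains the end of the path. The path has a reaction energy that comes to -52.8 kcal/mol in electronic energy between the minima at the two ends of the path at B3LYP-D3(BJ)/def2-SVP in the gas phase. The step has a reaction energy that comes to -62.1 kcal/mol in electronic energy between the minima at the two ends of the path at ωB97M-V/def2-TZVP//B3LYP-D3(BJ)/def2-SVP in the gas phase.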